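Look at which groups sit on the reacting atoms in this reaction: `C/[CH:9]=[CH:3]\[CH2:6][O:5]/[CH:7]=[CH:2]/c1ccc(Br)cc1>>C[C@H:9]([CH:3]=[CH2:6])[C@@H:2](c1ccc(Br)cc1)[CH:7]=[O:5]`. C9 carries a methyl group, and C2 carries a benzene ring with a bromine atom on it. Now walk along the chain between them, and you see that C9 is double-bonded to C3, C3 is joined to C6, C6 to O5, O5 to C7, and C7 is double-bonded to C2. What has to change? C2-C9 forms and O5-C6 breaks. C7-O5 rises to a double bond, and C6-C3 rises to a double bond. C2-C7 drops to a single bond, and C3-C9 drops to a single bond. The step drawn here, read from left to right, is a Claisen-type [3,3]-sigmatropic rearrangement of an allyl vinyl or allyl aryl ether, sulfide or amine. In the calculation, C2, C7, O5, C6, C3 and C9 form a ring of six atoms at the saddle point, in a chair.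

So you have one saddle point, and every number that comes now belongs to it. How high is the barrier? From where do you count it? What happens to the number when you change the level?

Let us fix the setting, unless another is named: electronic energy, ωB97M-V/def2-TZVP//B3LYP-D3(BJ)/def2-SVP, the gas phase, with a barrier measured from the reactant at its lowest located minimum. For this step the calculation finds a 31.0 kcal/mol barrier in electronic energy above the reactant at its lowest located minimum at ωB97M-V/def2-TZVP//B3LYP-D3(BJ)/def2-SVP in the gas phase.

Where else can the count start? The path has a reactant end of its own, and from that end the climb comes out as a 30.0 kcal/mol barrier in electronic energy above the minimum at the reactant end of the path at ωB97M-V/def2-TZVP//B3LYP-D3(BJ)/def2-SVP in the gas phase.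

Now keep the geometries and change the level. With the saddle point and the minima on both sides kept as optimised at B3LYP-D3(BJ)/def2-SVP, the barrier in electronic energy above the reactant at its lowest located minimum in the gas phase comes to 24.8 kcal/mol at B3LYP-D3(BJ)/def2-SVP, 32.3 kcal/mol at M06-2X/6-31G(d), 32.3 kcal/mol at M06-2X/def2-TZVP, 31.1 kcal/mol at ωB97X-D/def2-TZVP and 31.0 kcal/mol at ωB97M-V/def2-TZVP. How far does each number sit from the one at the level of the geometries? Going from B3LYP-D3(BJ)/def2-SVP to M06-2X/6-31G(d)//B3LYP-D3(BJ)/def2-SVP, in electronic energy in the gas phase, raises the barrier, counted from the reactant at its lowest located minimum, by 7.5 kcal/mol. Next, going from B3LYP-D3(BJ)/def2-SVP to M06-2X/def2-TZVP//B3LYP-D3(BJ)/def2-SVP, in electronic energy in the gas phase, raises the barrier, counted from the reactant at its lowest located minimum, by 7.5 kcal/mol. Then, going from B3LYP-D3(BJ)/def2-SVP to ωB97X-D/def2-TZVP//B3LYP-D3(BJ)/def2-SVP, in electronic energy in the gas phase, raises the barrier, counted from the reactant at its lowest located minimum, by 6.3 kcal/mol.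

And where does the step lead? The path shows a -8.7 kcal/mol reaction energy in electronic energy between the minima at the two ends of the path at B3LYP-D3(BJ)/def2-SVP in the gas phase. The step has a -12.2 kcal/mol reaction energy in electronic energy between the minima at the two ends of the path at ωB97M-V/def2-TZVP//B3LYP-D3(BJ)/def2-SVP in the gas phase.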